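The groups on and next to the reacting atoms can be read off the reaction as drawn: `F[C:3]F.C[C:7](C1CC1)=[CH2:1]>>C[C@:7]1(C2CC2)[C:3](F)(F)[CH2:1]1`. As drawn, from left to right, this step is an addition of a singlet carbene to an alkene (cyclopropanation). The carbene carbon, C3, is bonded to two fluorine atoms and to nothing else, and it carries no hydrogen. The alkene joins C7 to C1 by a double bond, and its two carbons carry different groups. C7 is the internal carbon: it bears a methyl group and a cyclopropyl group, and it carries no hydrogen. C1 is a methylene end, with two hydrogens and no other substituent. Next to the reacting atoms, then, stand the methyl carbon and the ring carbon of the cyclopropyl group, both on C7, while the fluorine atoms sit directly on C3.

Between the two sides of the drawing, C3-C1 forms and C3-C7 forms, so both new bonds start from the carbene carbon. The two new bonds differ in their partners: C3-C1 goes to the methylene end, and C3-C7 goes to the carbon with the methyl and cyclopropyl groups. C1-C7 drops to a single bond, and these two atoms stay joined. No bond is drawn as breaking. The carbon-fluorine bonds, the methyl group and the cyclopropyl group appear unchanged on the product side.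

In the product, C3 has four bonds: two to fluorine, one to C1 and one to C7. C1 remains a methylene carbon, now bonded to C3 and C7. C7 bears four different groups, namely the methyl group, the cyclopropyl group, C1 and C3, and the product is drawn with one configuration at that carbon. The fluorine atoms thus stand on a ring carbon directly bonded to the carbon that bears the methyl and cyclopropyl groups. The whole product contains two three-membered rings joined by a single bond: the newly closed ring and the ring that the alkene brought with it.

The structures fix which atoms gain partners. The path between them is the calculation's to describe: the height of the barrier, the reaction energy, and how far the forming bonds have come at the saddle point.

At B3LYP-D3(BJ)/def2-SVP in the gas phase: electronic energies, counted from the complex of the two partners; a bond's progress is the share made of its change in Wiberg bond order between the path's two ends. 3.1 kcal/mol is the barrier, -48.3 kcal/mol the reaction energy. The saddle point in numbers: C3-C1 2.01 Å (bond order 0.44) and C3-C7 2.61 Å (bond order 0.27). At the saddle point the two forming bonds have come 34% of their way on the mean; its class, 40 steps computed alike, has a median of 34%, with eight of ten from 24% to 38%: this step lies inside that span. Cut in two at their median reaction energy, -47.4 kcal/mol, these steps part so: the more downhill half has its saddle points at a median of 36%, the other half at 32%: 4 points apart, the more downhill half the further along, but step by step the tie runs the other way (a correlation of +0.31 between reaction energy and progress): in this class the two halves do not part clearly; this step is of the more downhill half. Three classes computed alike, in the order of their median reaction energies, each with that median and with the median of how far the bonds have come at its saddle points: this step's own class, 40 steps: -47.4 kcal/mol, 34%; 337 steps of the kind a retro-Diels-Alder loss of dinitrogen from a 3,6-dihydropyridazine to a diene: -31.5 kcal/mol, 39%; 276 steps of the kind a retro-hetero-Diels-Alder loss of sulfur dioxide from a sultine to a diene: +7.3 kcal/mol, 55%. On a next step of this step's class allow for 10 points to either side of the class's median: eight of ten or more of its steps lie within that.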